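`C[C@@H:9](c1ccc(Br)cc1)/[CH:6]=[CH:8]\[CH:5]=[CH2:2]`

Structures first. C9 carries H9, a methyl group and a para-bromophenyl ring. Its fourth neighbour is C6. From C6 a chain of four carbons runs through C8 and C5 out to C2, a methylene end. C6-C8 and C5-C2 are drawn double, and C8-C5 is drawn single. The bromine sits on the ring, para to C9. I write the step out: `C[C@@H:9](c1ccc(Br)cc1)/[CH:6]=[CH:8]\[CH:5]=[CH2:2]>>C/[C:9](c1ccc(Br)cc1)=[CH:6]/[CH:8]=[CH:5]\[CH3:2]`.

The step drawn here, read from left to right, is a [1,5]-sigmatropic hydrogen shift.

I commit to the bookkeeping. H9-C9 breaks and H9-C2 forms. C9-C6 rises to a double bond, and C8-C5 rises to a double bond. C6-C8 drops to a single bond, and C5-C2 drops to a single bond.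

How high is the climb? The forecaster reasoned that C9 was a tertiary centre with a comparatively weak bond to hydrogen. It reasoned that the aryl ring would stabilise partial radical character at C9. Both effects should bring the barrier below that of a bare diene. The forecaster assumed that no isomerization cost would be paid. It judged this kind of hydrogen transfer to be intrinsically demanding all the same.

And the product? It should gain conjugation between the ring and the new C9-C6 double bond. The forecaster argued that trading a tertiary carbon-hydrogen bond for a primary one would help too. It concluded that the product would be clearly more stable than the reactant.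

Now I want numbers. Unless something else is named, barriers are counted from the reactant at its lowest located minimum and given in electronic energy, in the gas phase, at ωB97M-V/def2-TZVP//B3LYP-D3(BJ)/def2-SVP. The calculation gives a barrier of 37.7 kcal/mol in electronic energy above the reactant at its lowest located minimum at ωB97M-V/def2-TZVP//B3LYP-D3(BJ)/def2-SVP in the gas phase. The blind forecast of 31.0 kcal/mol for the barrier in electronic energy above the reactant at its lowest located minimum at ωB97M-V/def2-TZVP//B3LYP-D3(BJ)/def2-SVP in the gas phase proved 6.7 kcal/mol too low.

Next question: from where do I count? The minimum at the reactant end of the path is a starting point of its own. From it I get a barrier of 35.7 kcal/mol in electronic energy above the minimum at the reactant end of the path at ωB97M-V/def2-TZVP//B3LYP-D3(BJ)/def2-SVP in the gas phase.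

What happens if I keep the geometries and change the level? On the geometries optimised at B3LYP-D3(BJ)/def2-SVP, the saddle point's and those of the minima on both sides, the barrier in electronic energy above the reactant at its lowest located minimum in the gas phase comes to 33.3 kcal/mol at B3LYP-D3(BJ)/def2-SVP, 35.0 kcal/mol at B3LYP-D3(BJ)/def2-TZVP, 32.6 kcal/mol at PBE0-D3(BJ)/def2-TZVP, 37.5 kcal/mol at ωB97X-D/def2-TZVP and 37.7 kcal/mol at ωB97M-V/def2-TZVP.

I take the shifts one at a time, each against the level of the geometries. In electronic energy in the gas phase, the change from B3LYP-D3(BJ)/def2-SVP to B3LYP-D3(BJ)/def2-TZVP//B3LYP-D3(BJ)/def2-SVP raises the barrier, counted from the reactant at its lowest located minimum, by 1.7 kcal/mol. On to the next one. In electronic energy in the gas phase, the change from B3LYP-D3(BJ)/def2-SVP to PBE0-D3(BJ)/def2-TZVP//B3LYP-D3(BJ)/def2-SVP moves the barrier, counted from the reactant at its lowest located minimum, by 0.7 kcal/mol: the two values count as about the same. One remains. In electronic energy in the gas phase, the change from B3LYP-D3(BJ)/def2-SVP to ωB97X-D/def2-TZVP//B3LYP-D3(BJ)/def2-SVP raises the barrier, counted from the reactant at its lowest located minimum, by 4.2 kcal/mol.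

Where does the step lead? I get a reaction energy that comes to -5.6 kcal/mol in electronic energy between the minima at the two ends of the path at ωB97M-V/def2-TZVP//B3LYP-D3(BJ)/def2-SVP in the gas phase. I note a reaction energy that comes to -6.9 kcal/mol in electronic energy between the minima at the two ends of the path at B3LYP-D3(BJ)/def2-SVP in the gas phase. I also record a reaction energy that comes to -4.9 kcal/mol in electronic energy between the reactant and the product, each at its lowest located minimum at ωB97M-V/def2-TZVP//B3LYP-D3(BJ)/def2-SVP in the gas phase. The blind forecast of -7.0 kcal/mol for the reaction energy in electronic energy between the reactant and the product, each at its lowest located minimum at ωB97M-V/def2-TZVP//B3LYP-D3(BJ)/def2-SVP in the gas phase proved 2.1 kcal/mol too low.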